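The forecaster could see the structures, the bonds that change, the level of theory, the medium and the question put to it. It could see no number from the calculation: no energy, no length, no charge. The reaction as drawn is `C=CC[N+:1](=[CH2:3])[O-:7].CN(C)/[CH:4]=[CH:8]/C#N>>C=CC[N:1]1[CH2:3][C@@H:8](C#N)[C@H:4](N(C)C)[O:7]1`. As drawn, from left to right, this step is a 1,3-dipolar cycloaddition of a nitrone to an alkene. Partner A is `C=CC[N+:1](=[CH2:3])[O-:7]`, which bears N1, C3 and O7, and partner B is `CN(C)/[CH:4]=[CH:8]/C#N`, which bears C4 and C8.

What must change can be read off the drawing. C3 of partner A and C8 of partner B are joined by a new bond, and O7 and C4 are joined by a second one. Two bonds form, C3-C8 and O7-C4, so a ring of five atoms closes from N1, C3, C8, C4 and O7. C3-N1 drops to a single bond, and so does C8-C4. The cyano group stays on C8, the dimethylamino group stays on C4, and the allyl group stays on N1.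

What would somebody expect from this drawing alone? The forecaster reasoned that a donor at one end of the alkene and an acceptor at the other would polarise it strongly. The forecaster expected C3-C8 to be the further along of the two new bonds and O7-C4 to stay the longer one at the transition state. The forecaster thought the transition state should be early, since the step should release energy and the forming bonds should stay long. The forecaster argued that the donor would make the alkene more nucleophilic but would also make it a poorer partner for the nucleophilic oxygen end. A single figure for the barrier above the complex of the two partners was expected to come from weighing these two effects.

How long are the two new bonds at the saddle point? The optimised structure has C3-C8 at 2.10 Å at the transition state. The forecast of 2.15 Å for C3-C8 proved 0.05 Å too long, which counts as a hit. The oxygen end of the dipole meets the alkene with O7-C4 at 2.09 Å. The forecast of 2.40 Å for O7-C4 proved 0.31 Å too long. The finished ring has C3-C8 at 1.55 Å at the product end of the path and O7-C4 at 1.46 Å.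

The changing bonds have a scale of their own: charges are IAO charges and bond orders are Wiberg bond orders in the IAO basis, at B3LYP-D3(BJ)/def2-SVP. How far have they come at the saddle point? The two new bonds show a bond order of 0.43 for C3-C8 at the transition state and a bond order of 0.34 for O7-C4. The bonds already present in the partners show a bond order of 1.36 for C3-N1, a bond order of 1.26 for C8-C4 and a bond order of 1.15 for N1-O7. Set against the two ends of the path, C3-C8 stands at 46% of its change in bond order, and O7-C4 stands at 38% of its change in bond order. The two forming bonds have made 42% of their change in bond order on average, alongside a synchronicity of 0.91 at the transition state. The path runs in one stage. As for where the saddle point lies on that path, the blind forecast that the transition state would be early does not hold: this is a central transition state.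

How much charge crosses between the partners on the way there? Partner A has taken up 0.05 e of charge at the transition state, and partner B has given up 0.05 e of charge at the transition state. At the carbon end of the dipole, the calculation has C3 with a charge of -0.25 e at the reactant end of the path and C3 with a charge of -0.15 e at the transition state. The alkene carbon that it meets goes with C8 with a charge of -0.33 e at the reactant end of the path and C8 with a charge of -0.27 e at the transition state. The oxygen end of the dipole shows O7 with a charge of -0.53 e at the reactant end of the path and O7 with a charge of -0.50 e at the transition state. The alkene carbon facing it in the new ring shows C4 with a charge of 0.02 e at the reactant end of the path and C4 with a charge of 0.06 e at the transition state.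

What remains is the height of the climb. What follows is electronic energy at ωB97M-V/def2-TZVP on geometries from B3LYP-D3(BJ)/def2-SVP in the gas phase, with each barrier counted from the complex of the two partners, wherever nothing else is named. The step as a whole has a reaction energy of -17.8 kcal/mol between the minima at the two ends of the path, in electronic energy at ωB97M-V/def2-TZVP//B3LYP-D3(BJ)/def2-SVP in the gas phase. On the cost of reaching the saddle point, the electronic distortion energy of partner A at B3LYP-D3(BJ)/def2-SVP in the gas phase, 19.5 kcal/mol, is larger than that of partner B, 12.8 kcal/mol. Against that cost stands an electronic interaction energy of -28.2 kcal/mol between the two distorted partners at the transition state at B3LYP-D3(BJ)/def2-SVP in the gas phase. For the barrier itself, one set of structures, the saddle point and the minima on both sides as optimised at B3LYP-D3(BJ)/def2-SVP, gives a barrier in electronic energy above the complex of the two partners in the gas phase of 19.5 kcal/mol at B3LYP-D3(BJ)/def2-SVP, 21.9 kcal/mol at B3LYP/6-31G(d), 18.7 kcal/mol at M06-2X/6-311+G(d,p), 20.3 kcal/mol at M06-2X/def2-TZVP and 19.6 kcal/mol at ωB97M-V/def2-TZVP. The blind forecast of 14.5 kcal/mol for the barrier in electronic energy above the complex of the two partners at ωB97M-V/def2-TZVP//B3LYP-D3(BJ)/def2-SVP in the gas phase proved 5.1 kcal/mol too low.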